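I take the drawing as it stands: `c1nc(NC(NCC)=S)cc(n1)-n1cc(CN2CCN(C[C:1]#[CH:9])CC2)nc1.[N:7](=[N+:2]=[N-:6])C1CCCCC1>>c1c(NC(=S)NCC)ncnc1-n1cnc(CN2CCN(CC2)C[c:1]2[cH:9][n:6][n:2][n:7]2C2CCCCC2)c1`. C9 is the terminal alkyne carbon and bears one hydrogen. C1 is the internal alkyne carbon. It bears a methylene group, and that methylene sits on a piperazine nitrogen. N7 is the azide nitrogen that bears the cyclohexyl ring. N2 is the central azide nitrogen, and N6 is the terminal one. I pair the atoms as labelled: C9-N6 and C1-N7 are the new bonds. In the product the cyclohexyl ring on N7 and the methylene on C1 sit on neighbouring ring atoms.

As drawn, the step is a cycloaddition of an azide to a terminal alkyne that gives the 1,5-triazole.

What would one expect from the structures? The forecaster was given the drawings, the bonds that change, the method and the questions, and no number. The forecaster reasoned that the alkyne had no activation from its methylene group. It thought the heteroaryl thiourea end too distant to matter. The forecaster expected the barrier to pay for bending both the azide and the alkyne. The forecaster argued that weak contacts between the partners should be partly lost at the transition state, and that this would add to the barrier. It expected a small extra cost from the cyclohexyl carbon standing close to the propargylic methylene. The forecaster reasoned that N6 and C9 were both unhindered, so it expected C9-N6 to be the more advanced bond. The forecaster thought the cyclohexyl ring and the propargylic arm would press against each other at C1-N7, and it expected that bond to be the longer one. The source of both energies and geometries is a neural network potential named OrbMol v2. The potential was built to copy ωB97M-V with def2-TZVPD. A small network taught on similar steps at the potential's target DFT level corrected both geometries and energies.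

Now I go to the transition state. The computed structure has C9-N6 at 2.13 Å and C1-N7 at 2.15 Å in the transition state. The guess of 2.03 Å for C9-N6 was 0.10 Å too short. For the other new bond, the guess of 2.25 Å for C1-N7 proved 0.10 Å too long.

I want more than distances here. Wiberg bond orders and charges stem from GFN2-xTB. For the new bonds I read C9-N6 with a bond order of 0.28 in the transition structure and C1-N7 with a bond order of 0.24. For the bonds of the old alkyne and azide units I read C9-C1 with a bond order of 2.58, N7-N2 with a bond order of 1.48 and N2-N6 with a bond order of 2.05.

Which partner gives electrons? The substrate has given up electron density at the saddle point, and the cyclohexyl azide has taken up electron density at the saddle point.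

The product is a triazole with a ring of five atoms. Its new bonds show C9-N6 measuring 1.36 Å in the path's last minimum and a C1-N7 distance of 1.35 Å in the path's last minimum.

Now I commit to the height of the step.

Barriers count from the complex of the two partners, as gas-phase electronic energy.

The calculation returns a barrier of 22.3 kcal/mol. The blind forecast of 24.0 kcal/mol for the barrier came out 1.7 kcal/mol too high. The barrier counts from a single arrangement and conformer of the partners, and a lower one is not ruled out.

And the product side? The step comes out with an energy of reaction of -70.3 kcal/mol, from the first minimum to the last.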